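In the ketene `CO[C:1](C)=[C:2]=O`, C1 carries a methyl group and a methoxy group and is doubly bonded to C2, which carries the ketene oxygen. In the aldehyde `COCC[CH:3]=[O:9]`, C3 is the carbonyl carbon, doubly bonded to O9, and a methoxyethyl chain stands on it. Two bonds form, C1-C3 and C2-O9, while C1-C2 and C3-O9 each drop to a single bond. The product `COCC[C@@H]1OC(=O)[C@@]1(C)OC` is a four-membered lactone.

The forecaster reasoned that O9 would attack C2 while C3 bonded to C1. It reasoned that the groups on C1 would make that carbon a better nucleophile toward C3. The forecaster judged that the aldehyde would be a poor electrophile toward the ketene, and it expected the new fully substituted centre to make the closure costlier. It also expected charge separation with no catalyst or polar medium to relieve it. The forecaster reasoned that two pi bonds would be exchanged for two sigma bonds. It expected the four-membered ring and the new quaternary centre at C1 to reduce the release of energy from that exchange.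

Energies are given in electronic energy at ωB97M-V/def2-TZVP//B3LYP-D3(BJ)/def2-SVP in the gas phase, unless something else is named, and a barrier is counted from the separated molecules. The calculation gives a barrier of 23.1 kcal/mol in electronic energy above the separated molecules at ωB97M-V/def2-TZVP//B3LYP-D3(BJ)/def2-SVP in the gas phase. The blind forecast of 30.0 kcal/mol for the barrier in electronic energy above the separated molecules at ωB97M-V/def2-TZVP//B3LYP-D3(BJ)/def2-SVP in the gas phase was 6.9 kcal/mol too high. For the whole step there follows a -44.3 kcal/mol reaction energy in electronic energy between the separate, relaxed molecules of the two sides at ωB97M-V/def2-TZVP//B3LYP-D3(BJ)/def2-SVP in the gas phase. The blind forecast of -20.0 kcal/mol for the reaction energy in electronic energy between the separate, relaxed molecules of the two sides at ωB97M-V/def2-TZVP//B3LYP-D3(BJ)/def2-SVP in the gas phase was 24.3 kcal/mol too high.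

The saddle point stays the same as the kind of energy changes. Zero-point vibration enters with a barrier of 24.4 kcal/mol in electronic energy with zero-point energy above the separated molecules at ωB97M-V/def2-TZVP//B3LYP-D3(BJ)/def2-SVP in the gas phase. The enthalpy of activation is the enthalpy of the saddle point minus that of the reactants, which adds the zero-point and thermal energy of vibration, rotation and translation to the electronic energy. For this step the figure is a barrier of 23.6 kcal/mol in enthalpy above the separated molecules at ωB97M-V/def2-TZVP//B3LYP-D3(BJ)/def2-SVP in the gas phase. Next comes a barrier of 37.9 kcal/mol in free energy (harmonic, 1 atm) above the separated molecules at ωB97M-V/def2-TZVP//B3LYP-D3(BJ)/def2-SVP in the gas phase. The treatment of the low modes leads to a barrier of 38.6 kcal/mol in free energy (low modes after Grimme, 1 atm) above the separated molecules at ωB97M-V/def2-TZVP//B3LYP-D3(BJ)/def2-SVP in the gas phase. The standard state alone leads to a barrier of 36.0 kcal/mol in free energy (harmonic, 1 M) above the separated molecules at ωB97M-V/def2-TZVP//B3LYP-D3(BJ)/def2-SVP in the gas phase. With both treatments in place the calculation has a barrier of 36.7 kcal/mol in free energy (low modes after Grimme, 1 M) above the separated molecules at ωB97M-V/def2-TZVP//B3LYP-D3(BJ)/def2-SVP in the gas phase.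

All of these are counted from the separated molecules. The count can also start from the complex that the two partners form, which yields a barrier of 25.7 kcal/mol in electronic energy above the complex of the two partners at ωB97M-V/def2-TZVP//B3LYP-D3(BJ)/def2-SVP in the gas phase. The last of the free energies then becomes a barrier of 28.4 kcal/mol in free energy (low modes after Grimme, 1 M) above the complex of the two partners at ωB97M-V/def2-TZVP//B3LYP-D3(BJ)/def2-SVP in the gas phase. Counted from the complex of the two partners the barrier in electronic energy at B3LYP-D3(BJ)/def2-SVP in the gas phase is 5.5 kcal/mol higher than counted from the separated molecules. Keep basis-set superposition in mind: with a double-zeta basis, partners that sit close use each other's basis functions, so the complex and the saddle point both come out a few kcal/mol too low relative to the separated molecules.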